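Start with what sits around the reacting carbons in `Clc1ccc(/[CH:6]=[CH:4]/[CH:7]=[CH:9]\[CH:1]=[CH2:3])cc1`. C6 carries the para-chlorophenyl ring and one hydrogen. C3, at the other end of the chain, is a plain methylene end with nothing else on it. Between them run C4, C7, C9 and C1, drawn with alternating double and single bonds, and the middle double bond, C9-C7, is drawn cis. The product `Clc1ccc([C@@H:6]2[CH2:3][CH:1]=[CH:9][CH:7]=[CH:4]2)cc1` is a six-membered ring with two double bonds, and the chlorophenyl group hangs on a ring carbon that now has four single bonds.

The bookkeeping is short. C3-C6 forms, and this is the only new bond. C3-C1, C9-C7 and C4-C6 each drop to a single bond. C1-C9 and C7-C4 each rise to a double bond. Nothing breaks.

From the structures alone, the forecaster reasoned that the two chain ends would come together in one continuous ring closure with no intermediate. It therefore expected one smooth ascent to one transition state and then a descent to the product. On the height of the climb, the forecaster argued that the aryl group would give up its conjugation with the chain as C6 turns tetrahedral, and that this should add something to the cost. The forecaster thought the remote chloro group would matter hardly at all. The forecaster judged the bond-forming geometry at the top to be intermediate and the reaction to be fairly but not hugely exothermic, so it expected a central transition state.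

Now follow the path itself. Two conventions are needed for that. For the energies, barriers are counted from the minimum at the reactant end of the path; unless something else is named they are given in electronic energy, in the gas phase, at B3LYP-D3(BJ)/def2-SVP. For the state of the bonds, by bond order is meant the Wiberg bond order in the IAO basis.

The place to look is the gap between the methylene end and the aryl-bearing carbon at the top of the profile: 46% into the stretch of the path in which the bonds change, the electronic energy at B3LYP-D3(BJ)/def2-SVP in the gas phase stands at 18.9 kcal/mol above the minimum at the reactant end of the path; C3-C6 is 2.28 Å long (bond order 0.40). The climb to this point comes out as an 18.9 kcal/mol barrier in electronic energy above the minimum at the reactant end of the path at B3LYP-D3(BJ)/def2-SVP in the gas phase. A single-point energy on the same geometries gives a 21.1 kcal/mol barrier in electronic energy above the minimum at the reactant end of the path at ωB97M-V/def2-TZVP//B3LYP-D3(BJ)/def2-SVP in the gas phase. Concerning the height, the blind forecast of 27.0 kcal/mol for the barrier in electronic energy above the minimum at the reactant end of the path at B3LYP-D3(BJ)/def2-SVP in the gas phase lies 8.1 kcal/mol over the calculated value.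

Where on the path does the top lie? The blind forecast that the transition state would be central does not hold: judged by how far the bond changes have come, the transition state is early.

What remains is the far end of the stretch, where the ring is to be inspected at the same pair of carbons: 99% into the stretch of the path in which the bonds change, the electronic energy at B3LYP-D3(BJ)/def2-SVP in the gas phase stands at 5.5 kcal/mol below the minimum at the reactant end of the path; C3-C6 is 1.69 Å long (bond order 0.93). As to the way the six bonds go about it, the blind forecast that the path would run in one stage holds: along the path the bonds change in one stage.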